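`C[Se@@:5](=[O:4])[C:3]1(C=O)CCCCC[CH2:7]1`

The bonds to be made and broken, H7-O4, H7-C7 and C3-Se5, are read from the labelled reaction `C[Se@@:5](=[O:4])[C:3]1(C=O)CCCCC[CH2:7]1>>C[Se:5][OH:4].O=C[C:3]1=[CH:7]CCCCC1`. The step drawn here, read from left to right, is a selenoxide syn elimination. The reactant is a selenoxide built on a seven-membered carbocycle. Ring carbon C3 is quaternary: it bears Se5, an aldehyde group, the neighbouring ring carbon C7 and a ring methylene group. Se5 carries a methyl group, the oxygen O4, drawn doubly bonded, and C3, and it is drawn as a stereocentre. C7 is a ring methylene carbon, and H7 is one of its two hydrogens. H7 passes from carbon to oxygen: H7-C7 breaks and H7-O4 forms, and C3-Se5 breaks in the same step. At the saddle point, H7, O4, Se5, C3 and C7 form a ring of five atoms. Two molecules result. In one, Se5-O4 drops to a single bond, and Se5 bears the methyl group and the hydroxyl oxygen O4. The other is a cycloheptene: C7-C3 rises to a double bond, C3 bears the aldehyde group and C7 bears one hydrogen. Barriers from the reactant at its lowest located minimum, in electronic energy, in the gas phase, on geometries optimised at B3LYP-D3(BJ)/def2-SVP. The barrier of this step: 8.5 kcal/mol at B3LYP-D3(BJ)/def2-SVP; 19.7 kcal/mol at ωB97M-V/def2-TZVP; the move, +11.2 kcal/mol. The median move among 151 steps of its class computed alike is +7.8 kcal/mol; eight of ten moves range from +6.2 kcal/mol to +9.4 kcal/mol: this step lies over the upper end of that span. The ωB97M-V/def2-TZVP barrier of a next step computed alike is estimated from its B3LYP-D3(BJ)/def2-SVP barrier by adding the class's median, and 1.6 kcal/mol is the allowance: eight of ten or more of the steps counted came within the allowance. For this step the sum of 8.5 kcal/mol and the median is 16.3 kcal/mol; the barrier at ωB97M-V/def2-TZVP is 19.7 kcal/mol, 3.4 kcal/mol away, outside the allowance; without the median the distance is 11.2 kcal/mol. The 151 steps counted include this step.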